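Here is the step in front of you today: `O1[C@@H]([C@H](OC1(C)C)Cc1c[n:7]c2ccc([N+]([O-])=O)cc2n1)C(OC)OC.C[CH2:1][Br:2]>>c12ccc(cc2nc(C[C@H]2OC(O[C@@H]2C(OC)OC)(C)C)c[n+:7]1[CH2:1]C)[N+]([O-])=O.[Br-:2]`. N7-C1 forms and C1-Br2 breaks. What are these atoms? N7 is a ring nitrogen of the substrate, and C1 is the methylene carbon of the bromoethane, the one that bears Br2. In the product N7 carries a positive formal charge, and Br2 stands alone as bromide.

The drawing shows a substitution of halide by a pyridine-type ring nitrogen.

What is the barrier? And when you say "the barrier", which kind of energy do you mean, and counted from where? Let us fix the convention: the zero is the isolated molecules, in gas-phase electronic energy, except where stated. The neural network potential OrbMol v2 yielded the energies and geometries.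

On that convention the step has a barrier that comes to 32.6 kcal/mol in electronic energy above the separated molecules. The barrier belongs to one starting conformer.

Now leave the bare electronic energy and turn to free energy. What does the treatment of low modes after Grimme do? Each vibration's entropy is placed between that of a harmonic oscillator and that of a free rotor, the softer the vibration the closer to the rotor, while zero-point energy and enthalpy stay harmonic. With that treatment the same saddle point has a barrier that comes to 46.4 kcal/mol in free energy (low modes after Grimme, 1 atm and 298 K) above the isolated molecules. Put the two kinds of energy side by side: free energy in place of electronic energy lifts the barrier measured from the separate molecules by 13.8 kcal/mol.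

What about the zero of the count? Two partners offer you two choices, and the second is the pair lying together on the reactant side. Go back to electronic energy, and the saddle point has a barrier that comes to 37.6 kcal/mol in electronic energy above the complex of both partners. The electronic barrier is 5.0 kcal/mol higher from the complex of both partners than from the separate molecules. And in free energy, with that same second zero? There this step has a barrier that comes to 38.7 kcal/mol in free energy above the complex of both partners. The potential stands in for ωB97M-V in def2-TZVPD.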